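`[H]/N=[C:5](/[O:1]O)[NH:8][CH:3]=C`

Four atoms make up the ring in which everything changes: O1, C5, N8 and C3. In the reactant `[H]/N=[C:5](/[O:1]O)[NH:8][CH:3]=C`, C5 holds O1 on one side and N8 on the other, and N8 holds C3. Only C3 and O1 are unbonded, so a new bond between them closes the ring.

Which bonds have to change? The products are `C=[CH:3][O:1]O` and `N=[C:5]=[NH:8]`. C3-O1 forms. N8-C3 breaks, and C5-O1 breaks. The vinyl carbon C3 exchanges its nitrogen for the oxygen of the hydroperoxy group, and the fragment of C5 and N8 is released as a separate molecule.

What sits next to the reacting atoms? O1 carries a hydroxyl oxygen. C3 is one end of a vinyl double bond. C5 bears an imine nitrogen, drawn double-bonded on both sides of the equation. N8 carries one hydrogen.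

How do the distances in the ring look at the saddle point? The calculation gives C3-O1 at 1.74 Å and N8-C3 at 1.99 Å and C5-O1 at 1.50 Å at the transition state.

How are bond orders counted here? In what comes next, the bond orders are of Wiberg's kind, in the IAO basis and the charges are IAO charges, at B3LYP-D3(BJ)/def2-SVP on the data set's geometries.

How far has each of the three bonds come? For the new bond, the calculation finds that C3-O1 has made 49% of its change in bond order at the transition state. For the two breaking bonds it finds that N8-C3 has made 62% of its change in bond order, and that C5-O1 has made 28% of its change in bond order.

Which of the two breaking bonds is further along? The calculation says that at the transition state, N8-C3 is further along than C5-O1. In bond orders, the bond order of N8-C3 at the transition state, 0.41, is smaller than that of C5-O1, 0.74.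

What happens to the fourth side of the ring, which is drawn single in the reactant and double in the product? N8-C5 gains double-bond character. The calculation gives an N8-C5 bond order of 1.45 at the transition state.

Does the saddle point look like the reactant or like the products? By the calculation, the three forming and breaking bonds have made 46% of their change in bond order on average at the transition state, and the saddle point is central.

How evenly are the changes shared among the bonds? The calculation gives a synchronicity of 0.80 at the transition state.

Now the energies need a convention: the level is B3LYP-D3/TZVP in the gas phase and the energies are given in electronic energy, unless something else is named; a barrier is counted from the reactant as the data set optimised it on its own. The energies are the RGD1 data set's own, at B3LYP-D3/TZVP; the set assigned the saddle point to this reaction with a trained classifier and reports no path followed from it at a DFT level; bond orders and charges are ours, at B3LYP-D3(BJ)/def2-SVP on the data set's geometries.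

How high is the barrier? The calculation gives a barrier of 80.9 kcal/mol in electronic energy at B3LYP-D3/TZVP in the gas phase (above the reactant as the data set optimised it on its own).

How do the two sides compare? The calculation gives a reaction energy of 21.9 kcal/mol in electronic energy at B3LYP-D3/TZVP in the gas phase (between the molecules of the two sides, each as the data set optimised it on its own).

And the way back, in which the two products join again? For that the calculation gives a 59.0 kcal/mol reverse barrier in electronic energy at B3LYP-D3/TZVP in the gas phase (above the separate products, each as the data set optimised it on its own).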